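`C/[CH:9]=[NH+:1]/[CH-:8]N.C[CH2:3]O`

You have two bonds to make, C8-C3 and C9-H3, and one to break, C3-H3, in this reaction: `C/[CH:9]=[NH+:1]/[CH-:8]N.C[CH2:3]O>>C[CH2:9][NH:1][CH:8](N)[CH:3](C)O`. In this step a carbon-carbon bond forms, a carbon-hydrogen bond forms, a carbon-hydrogen bond breaks and a carbon-nitrogen double bond becomes a single bond; the steps of its class, steps that start from two molecules, taken from a public data set and computed anew, all share this pattern of bonds between the same elements. Of a structure only the changing bonds, and which of them have an atom in common, decide on membership; 10 non-hydrogen atoms is the largest member's size.

What do you have on the left? The charged partner is built on the chain C9, N1, C8. C9 carries a methyl group and one hydrogen, and it is doubly bonded to N1. N1 carries one hydrogen and the formal positive charge. C8 carries one hydrogen, an amino group and the formal negative charge, so the molecule as a whole is neutral. The other partner is ethanol. Its C3 is the carbon that bears the hydroxyl group and the methyl group, and H3 is one of the two hydrogens on C3. Where does H3 end up? It passes from C3 to C9, and C3 takes up its new bond to C8. At the saddle point the reacting atoms C8, C3, H3, C9 and N1 form a ring of five atoms. And the product? It is an uncharged amine in which C9-N1 drops to a single bond. C9 is now a methylene carbon bearing the former H3, and C8 now bears C3, which keeps its hydroxyl group.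

On geometries from B3LYP-D3(BJ)/def2-SVP throughout: electronic energies in the gas phase, with barriers from the separated molecules. This step's barrier reads 25.3 kcal/mol at B3LYP/def2-SVP and 19.0 kcal/mol at B3LYP-D3(BJ)/def2-SVP, a move by -6.3 kcal/mol. Its class, 78 steps computed alike, has a median of -5.6 kcal/mol for that change, with eight of ten from -7.5 kcal/mol to -4.2 kcal/mol: this step lies inside that span. What carries over to a next step computed alike is the barrier at B3LYP/def2-SVP plus the class's median, with an allowance of 1.9 kcal/mol, as an estimate of the barrier at B3LYP-D3(BJ)/def2-SVP: it held in eight of ten or more of these steps. Left as it stands, this step's 25.3 kcal/mol at B3LYP/def2-SVP lies 6.3 kcal/mol from its barrier at B3LYP-D3(BJ)/def2-SVP; the sum with the median, 19.7 kcal/mol, is 0.7 kcal/mol off, within the allowance. This step is one of the 78 steps counted.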